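The forecaster had the drawn structures, the list of bonds that change and the question, and it had no number of the calculation. It could not see a length, a charge or an energy. The reaction as drawn is `C[CH:4]([O:8]N)[CH:1](N)N>>C[CH2:4][C:1](N)(N)[O:8]N`. Reading the left-hand side, C1 carries two amino groups and H1. Its neighbour C4 carries a methyl group, one hydrogen of its own and O8, the oxygen of the aminooxy group. On the right-hand side, the former H1 sits on C4 and O8 sits on C1. The methyl group stays on C4, both amino groups stay on C1, and the nitrogen on O8 goes along with that oxygen. So C1-H1 and C4-O8 break, while C4-H1 and C1-O8 form. The reacting atoms C1, H1, C4 and O8 form a ring of four atoms at the transition state.

The forecaster pictured one four-centre exchange, with H1 and O8 crossing between the two carbons in opposite directions. It thought that breaking two bonds and making two at once should come at a price. It reasoned that C1 should take on positive character as H1 departs. The forecaster argued that the lone pairs of the two amino nitrogens would spread that charge. It expected the lone pairs on O8 to push that oxygen toward C1. The forecaster thought the step should run downhill, but it reasoned that the four-centre shape would force both transfers along together. It concluded that the amino groups should make the climb easier than in an unassisted shift. It expected H1 to sit almost evenly between C1 and C4, a touch closer to C4. It expected a central transition state.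

Now the calculation, and what follows is electronic energy at ωB97M-V/def2-TZVP on geometries from B3LYP-D3(BJ)/def2-SVP in the gas phase wherever nothing else is named, with each barrier counted from the minimum at the reactant end of the path. The energy change over the whole step comes to a reaction energy of -7.7 kcal/mol in electronic energy between the minima at the two ends of the path at ωB97M-V/def2-TZVP//B3LYP-D3(BJ)/def2-SVP in the gas phase. For the climb, the computed result is a barrier of 79.5 kcal/mol in electronic energy above the minimum at the reactant end of the path at ωB97M-V/def2-TZVP//B3LYP-D3(BJ)/def2-SVP in the gas phase. The blind forecast of 48.0 kcal/mol for the barrier in electronic energy above the minimum at the reactant end of the path at ωB97M-V/def2-TZVP//B3LYP-D3(BJ)/def2-SVP in the gas phase came out 31.5 kcal/mol too low.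

Next, the hydrogen in transit. The bond that H1 leaves has C1-H1 at 1.11 Å at the reactant end of the path and C1-H1 at 1.65 Å at the transition state. The forecast of 1.38 Å for C1-H1 came out 0.27 Å too short. The bond that H1 enters has C4-H1 at 1.10 Å at the product end of the path and C4-H1 at 1.54 Å at the transition state. The forecast of 1.35 Å for C4-H1 came out 0.19 Å too short. The oxygen moves as well. Its old bond has C4-O8 at 1.43 Å at the reactant end of the path and C4-O8 at 1.99 Å at the transition state, and its new one has C1-O8 at 1.48 Å at the product end of the path and C1-O8 at 2.52 Å at the transition state.

For how much bonding remains at each of these contacts, the bond orders are of Wiberg's kind, in the IAO basis and the charges are IAO charges, at B3LYP-D3(BJ)/def2-SVP. The two bonds on their way out keep C1-H1 with a bond order of 0.28 at the transition state and C4-O8 with a bond order of 0.35. The two new bonds show C4-H1 with a bond order of 0.39 and C1-O8 with a bond order of 0.03. C1-H1 has covered 70% of the way to its product bond order, and C4-O8 has covered 65% of the way to its product bond order. C4-H1 has covered 41% of the way to its product bond order, and C1-O8 has covered 1% of the way to its product bond order.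

The charges can be read atom by atom. The migrating hydrogen goes from 0.10 e on H1 at the reactant end of the path to -0.11 e on H1 at the transition state. The oxygen goes from -0.34 e on O8 at the reactant end of the path to -0.59 e on O8 at the transition state. The two carbons show 0.09 e on C1 at the reactant end of the path beside 0.33 e on C1 at the transition state, and 0.11 e on C4 at the reactant end of the path beside -0.01 e on C4 at the transition state.

The motion across the top is the next thing to look at. The optimised structure has a single imaginary frequency of 1037i cm-1. C1-H1 makes up 44% of the stretching of the four forming and breaking bonds in the imaginary mode, and C4-H1 makes up 43% of the stretching of the four forming and breaking bonds in the imaginary mode. On the oxygen side, C4-O8 makes up 12% of the stretching of the four forming and breaking bonds in the imaginary mode, and C1-O8 makes up 1% of the stretching of the four forming and breaking bonds in the imaginary mode.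

Last comes the overall shape of the step. Along the path the bonds change in one stage, and along the path C1-O8 lags behind C4-O8. The four forming and breaking bonds have made 44% of their change in bond order on average at the transition state, with a synchronicity of 0.65 at the transition state. The blind forecast that the transition state would be central holds: the transition state is central.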